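In `CNC(=O)[C@H:5]([CH:3]=[CH2:4])[O:8][C:9](N(C)C)=[CH2:6]>>CNC(=O)/[CH:5]=[CH:3]/[CH2:4][CH2:6][C:9](N(C)C)=[O:8]`, two nitrogen groups sit on the reacting atoms of the reactant: C5 bears a methylamide group and one hydrogen, and C9 bears a dimethylamino group. As drawn, from left to right, this step is a Claisen-type [3,3]-sigmatropic rearrangement of an allyl vinyl or allyl aryl ether, sulfide or amine. The reactant is an open-chain ether with C5 as its stereocentre. C3 and C4 make up a vinyl group on C5, with C4 as its terminal methylene. C5 is joined through O8 to C9, and C9 is the inner carbon of a second double bond that ends in the methylene C6. The new bond C6-C4 forms between the two methylene ends, and O8-C5 breaks. C9-O8 rises to a double bond, and C5-C3 rises to a double bond. C6-C9 drops to a single bond, and C3-C4 drops to a single bond. At the saddle point, the six reacting atoms form a ring in the chair shape. In the product, C9 and O8 are the carbonyl of a dimethylamide group, C5 is an alkene carbon bearing the methylamide group, trans across C5-C3, and C4 and C6 are linked methylene carbons. One level throughout, B3LYP-D3(BJ)/def2-SVP, gas phase, geometries and harmonic frequencies included; in this class one molecule passes through the saddle point; each barrier is taken from the reactant at its lowest located minimum. A barrier with zero-point energy is the electronic barrier plus the change in the energy that vibrations retain at absolute zero. This step has an electronic barrier of 18.5 kcal/mol; with zero-point energy it stands at 17.5 kcal/mol: a correction of -1.0 kcal/mol. Over 2,211 counted steps of the class: a median correction of -1.4 kcal/mol, -1.8 kcal/mol to -0.9 kcal/mol for four in five; this step's correction lies inside that range. An estimate for a further step of the class: its electronic barrier with 1.4 kcal/mol taken off, give or take 0.5 kcal/mol; at least four counted steps in five bear that out. 18.5 kcal/mol less 1.4 kcal/mol leaves 17.1 kcal/mol; computed: 17.5 kcal/mol; the gap, 0.4 kcal/mol, lies inside the margin.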